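`FC(F)(F)c1ccc(/[CH:1]=[CH:3]/[CH2:4][SiH3:8])cc1`

Si8-C1 has to form and Si8-C4 has to break in `FC(F)(F)c1ccc(/[CH:1]=[CH:3]/[CH2:4][SiH3:8])cc1>>FC(F)(F)c1ccc([C@@H:1]([CH:3]=[CH2:4])[SiH3:8])cc1`, and the same two bonds change in `CC(=O)O/[CH:1]=[CH:3]/[CH2:4][SiH3:8]>>CC(=O)O[C@H:1]([CH:3]=[CH2:4])[SiH3:8]`. Let us walk along the chain as drawn. Si8 starts on C4, C4 is joined to C3, and C3 is joined to C1. Si8 ends up on C1, so the silyl group moves from one end of a three-carbon chain to the other. In the same step C3-C1 drops to a single bond and C4-C3 rises to a double bond.

Now the one change. One member carries a 4-(trifluoromethyl)phenyl group on C1, the other carries an acetoxy group on C1, and nothing else differs. That group stands directly on an atom that gains a bond, the atom receiving Si8, and C3 stands between it and C4. We put two questions on the board. What does this swap do to the barrier? And what does the transition state of each member look like, bond by bond?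

We fix how we count energies: unless something else is named, barriers are counted from the reactant at its lowest located minimum and given in electronic energy, in the gas phase, at ωB97M-V/def2-TZVP//B3LYP-D3(BJ)/def2-SVP. Now the swap, as the calculation has it: going from the 4-(trifluoromethyl)phenyl member to the acetoxy member raises the barrier in electronic energy above the reactant at its lowest located minimum at ωB97M-V/def2-TZVP//B3LYP-D3(BJ)/def2-SVP in the gas phase by 7.1 kcal/mol, from 46.8 kcal/mol to 53.9 kcal/mol. The geometry optimisation has energies of its own to lay beside these, and there the barrier in electronic energy above the reactant at its lowest located minimum at B3LYP-D3(BJ)/def2-SVP in the gas phase for the 4-(trifluoromethyl)phenyl member, 47.5 kcal/mol, is lower than that for the acetoxy member, 54.9 kcal/mol.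

We move on to the transition states, and we add a definition: by bond order is meant the Wiberg bond order in the IAO basis, by charge the IAO charge, at B3LYP-D3(BJ)/def2-SVP. The group we changed stands on C1, and Si8-C1 is the bond being made at that atom. We ask about it next, and then about Si8-C4, the bond at the other end of the chain. How do these two bonds stand against each other in each member? At the transition state of the 4-(trifluoromethyl)phenyl member, Si8-C4 is further along than Si8-C1. We turn to the other member: at the transition state of the acetoxy member, Si8-C1 is less advanced than Si8-C4.

Where along the path do these saddle points lie? The transition state is central in both members. Now the overall progress at the saddle point: the two members are about the same in the mean share of their change in bond order that the two forming and breaking bonds have made and the charge on Si8, all at the transition state. How evenly do Si8-C1 and Si8-C4 change? The synchronicity at the transition state of the 4-(trifluoromethyl)phenyl member, 0.49, is smaller than that at the transition state of the acetoxy member, 0.56. And where does the step end, once the silyl group sits on C1? The reaction energy in electronic energy between the reactant and the product, each at its lowest located minimum at ωB97M-V/def2-TZVP//B3LYP-D3(BJ)/def2-SVP in the gas phase for the 4-(trifluoromethyl)phenyl member, 4.5 kcal/mol, and that for the acetoxy member, 4.1 kcal/mol, are about the same.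

That leaves the charges on the two carbons that trade Si8. We look at C1, where the group was changed: the charge on C1 at the transition state of the 4-(trifluoromethyl)phenyl member, -0.27 e, is more negative than that at the transition state of the acetoxy member, -0.10 e. Then comes C4, the carbon that lets go of Si8: the charge on C4 at the transition state of the 4-(trifluoromethyl)phenyl member, -0.40 e, is more positive than that at the transition state of the acetoxy member, -0.46 e. Does the charge on C4 go along with the barrier in this pair?

In this pair the lower barrier in electronic energy above the reactant at its lowest located minimum at ωB97M-V/def2-TZVP//B3LYP-D3(BJ)/def2-SVP in the gas phase goes with the less negative charge on C4 at the transition state.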